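Here is the step as drawn: `COC(=O)[C:9]1=[CH:6][C@H:2]2[C:7](=O)[O:11][C@@H:10]1[C:1](C)=[C:5]2Br>>COC(=O)[c:9]1[cH:6][cH:2][c:5](Br)[c:1](C)[cH:10]1.O=[C:7]=[O:11]`. C2 and C10 are the two bridgehead carbons of `COC(=O)[C:9]1=[CH:6][C@H:2]2[C:7](=O)[O:11][C@@H:10]1[C:1](C)=[C:5]2Br`, and each bears one hydrogen. Beside C2 stand C5, which carries the bromine, and C6, a ring carbon with one hydrogen. Beside C10 stand C1, which carries the methyl group, and C9, which carries the methyl ester group.

The step drawn here, read from left to right, is a retro-Diels-Alder loss of carbon dioxide from the bicyclic adduct of a 2-pyrone and an alkyne.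

A six-membered carbon ring runs through C2, C6, C9, C10, C1 and C5, and it holds two drawn double bonds, C6-C9 and C5-C1. The third bridge between C2 and C10 is a lactone unit: C2 is bonded to the carbonyl carbon C7, C7 to the ring oxygen O11, and O11 to C10. Two bonds break, C2-C7 and C10-O11. C7 carries a carbonyl oxygen, and O11-C7 rises to a double bond, which gives carbon dioxide, `O=C=O`. What is new in `COC(=O)[c:9]1[cH:6][cH:2][c:5](Br)[c:1](C)[cH:10]1` is a benzene ring made from the six carbons, in which C2 and C10 now bear a hydrogen and no bridge.

Counted from the reactant at its lowest located minimum: electronic energies, gas phase, geometries from B3LYP-D3(BJ)/def2-SVP throughout. 20.5 kcal/mol at M06-2X/def2-TZVP, 20.2 kcal/mol at ωB97M-V/def2-TZVP: this step's barrier moves by -0.3 kcal/mol between the two. Of its class 357 steps are computed alike: for them that move has a median of -0.4 kcal/mol, and eight of ten lie between -0.7 kcal/mol and -0.1 kcal/mol: this step lies inside that span. For a next step of this class computed alike, add the class's median to its barrier at M06-2X/def2-TZVP and allow 0.3 kcal/mol either way for the barrier at ωB97M-V/def2-TZVP: of the steps counted, eight of ten or more bear that out. With nothing added this step's barriers at M06-2X/def2-TZVP and at ωB97M-V/def2-TZVP lie 0.3 kcal/mol apart; the sum with the median, 20.1 kcal/mol, is 0.1 kcal/mol off, within the allowance. This step belongs to the 357 steps counted.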